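In `c1ccc([N+:1](=[CH2:9])[O-:6])cc1.N#CC[CH:8]=[CH2:5]>>N#CC[C@H:8]1[O:6][N:1](c2ccccc2)[CH2:9][CH2:5]1`, a phenyl group sits on nitrogen N1 and a cyanomethyl group sits on alkene carbon C8. As drawn, from left to right, this step is a 1,3-dipolar cycloaddition of a nitrone to an alkene.

The left side holds two molecules. One is the nitrone `[CH2:9]=[N+:1]([O-:6])c1ccccc1`. Its N1 carries a formal positive charge and stands between the two reacting atoms of the nitrone: the methylene carbon C9, joined to it by a double bond, and O6, joined to it by a single bond and carrying a formal negative charge. The other is the alkene `[CH2:5]=[CH:8]CC#N`, whose double bond joins C8 to the methylene end C5. One methylene carbon separates the cyano group from C8.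

The right side holds one molecule, `N#CC[C@@H:8]1[CH2:5][CH2:9][N:1](c2ccccc2)[O:6]1`, with a ring of five atoms: O6, N1, C9, C5 and C8. Two bonds are new there. C9-C5 forms between the two methylene carbons, and O6-C8 forms between the nitrone oxygen and the substituted alkene carbon. C9-N1 drops to a single bond, and C5-C8 drops to a single bond. The formal charges on N1 and O6 are gone from the drawing. The product is drawn with one fixed configuration at C8, a carbon that the alkene brought in flat and unassigned.

Both reaction energies are differences between the separate, relaxed molecules of the two sides, product side less reactant side; throughout this class two molecules become one; energies, geometries and harmonic frequencies alike come from B3LYP-D3(BJ)/def2-SVP, gas phase; each species counts as an ideal gas at 1 atm, 298.15 K. This step's reaction energy: -39.2 kcal/mol in electronic energy, -21.4 kcal/mol in free energy; the correction is +17.8 kcal/mol. Two molecules end as one, so free motion has turned into vibration: the entropy term alone comes to +14.2 kcal/mol; beside the entropy term stands +3.6 kcal/mol of zero-point energy and thermal enthalpy. Taking every class together, over 22,021 computed steps in which two molecules become one, none larger than 28 non-hydrogen atoms, the median correction is +18.1 kcal/mol, four in five from +16.1 kcal/mol to +19.7 kcal/mol; for a step whose class is not counted, that gives: electronic reaction energy plus 18.1 kcal/mol, margin 2.0 kcal/mol. That count is mostly of cycloadditions, though, and a whole class of any kind can lie outside its margin, often at about 15 kcal/mol. Narrowed to this class (493 counted steps) the median correction is +17.5 kcal/mol and four in five fall between +16.6 kcal/mol and +18.5 kcal/mol; the step told here stands inside that range. On a further step of the class the estimate of the reaction energy in free energy is its electronic reaction energy plus 17.5 kcal/mol, give or take 1.0 kcal/mol (how far that range reaches from its median); what the margin covers is the correction's spread, not the error of a reaction energy. For this step the count of molecules alone leads to -21.1 kcal/mol, the calculation to -21.4 kcal/mol: a gap of 0.3 kcal/mol, inside the count's margin of 2.0 kcal/mol. With the class known, -39.2 kcal/mol plus 17.5 kcal/mol comes to -21.7 kcal/mol, which leaves 0.3 kcal/mol to the computed -21.4 kcal/mol, inside the class's margin of 1.0 kcal/mol; on this step neither rule is the closer.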